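How high is the barrier of this step, and how far does the number differ from one level of theory to the next?

Look at what stands on the reacting atoms in `C[C:10](Oc1ccccc1)=[CH2:5].C[C:7](=[O:3])[O:8][OH:1]>>C[C@@:10]1(Oc2ccccc2)[CH2:5][O:1]1.C[C:7]([OH:3])=[O:8]`. C10 carries a methyl group and a phenoxy group, and its partner in the double bond, C5, is a methylene end. In the other molecule, O1 carries H1 and is bonded to O8. O8 is bonded to C7, and C7 also holds the carbonyl oxygen O3 and a methyl group.

Now read across the arrow. C5-O1 and C10-O1 form, and they close a three-membered ring of C5, C10 and O1, while C5-C10 drops to a single bond. O1-O8 and O1-H1 break, and H1-O3 forms. On the acid that results, C7-O3 drops to a single bond and O8-C7 rises to a double bond.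

The step drawn here, read from left to right, is an epoxidation of an alkene by a peracid (the Prilezhaev reaction).

The saddle point and the minima on both sides were optimised at B3LYP-D3(BJ)/def2-SVP, and every other level is a single point on those geometries. How high does the saddle point stand at the geometry's own level? What does each other level give for the barrier and the reaction energy? And how large is each shift?

The level is B3LYP-D3(BJ)/def2-SVP in the gas phase and the energies are given in electronic energy, unless something else is named; a barrier is counted from the separated molecules. The calculation finds a 6.8 kcal/mol barrier above the separated molecules, in electronic energy at B3LYP-D3(BJ)/def2-SVP in the gas phase. For the overall step there is a reaction energy between the separate, relaxed molecules of the two sides, in electronic energy at B3LYP-D3(BJ)/def2-SVP in the gas phase that comes to -50.0 kcal/mol.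

Take the dispersion term away and keep the basis set. That single point gives an 11.7 kcal/mol barrier above the separated molecules, in electronic energy at B3LYP/def2-SVP//B3LYP-D3(BJ)/def2-SVP in the gas phase. At B3LYP-D3(BJ)/def2-SVP, in electronic energy, the D3(BJ) dispersion term lowers the barrier, counted from the separated molecules, by 4.9 kcal/mol. Its overall step shows a reaction energy between the separate, relaxed molecules of the two sides, in electronic energy at B3LYP/def2-SVP//B3LYP-D3(BJ)/def2-SVP in the gas phase that comes to -50.0 kcal/mol.

What about the other basis set, still with the dispersion term left out? Here the saddle point stands at a 10.1 kcal/mol barrier above the separated molecules, in electronic energy at B3LYP/6-31G(d)//B3LYP-D3(BJ)/def2-SVP in the gas phase. In electronic energy in the gas phase, the change from B3LYP-D3(BJ)/def2-SVP to B3LYP/6-31G(d)//B3LYP-D3(BJ)/def2-SVP raises the barrier, counted from the separated molecules, by 3.3 kcal/mol. The two sides are separated by a reaction energy between the separate, relaxed molecules of the two sides, in electronic energy at B3LYP/6-31G(d)//B3LYP-D3(BJ)/def2-SVP in the gas phase that comes to -48.2 kcal/mol.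

Put the dispersion term back on that basis set. The same structures now have a 5.1 kcal/mol barrier above the separated molecules, in electronic energy at B3LYP-D3(BJ)/6-31G(d)//B3LYP-D3(BJ)/def2-SVP in the gas phase. In electronic energy in the gas phase, the change from B3LYP-D3(BJ)/def2-SVP to B3LYP-D3(BJ)/6-31G(d)//B3LYP-D3(BJ)/def2-SVP lowers the barrier, counted from the separated molecules, by 1.7 kcal/mol. For the overall step this single point gives a reaction energy between the separate, relaxed molecules of the two sides, in electronic energy at B3LYP-D3(BJ)/6-31G(d)//B3LYP-D3(BJ)/def2-SVP in the gas phase that comes to -48.2 kcal/mol.

Two single points remain, one at ωB97X-D/def2-SVP and one at ωB97X-D/def2-TZVP. The former has a 17.3 kcal/mol barrier above the separated molecules, in electronic energy at ωB97X-D/def2-SVP//B3LYP-D3(BJ)/def2-SVP in the gas phase. In electronic energy in the gas phase, the change from B3LYP-D3(BJ)/def2-SVP to ωB97X-D/def2-SVP//B3LYP-D3(BJ)/def2-SVP raises the barrier, counted from the separated molecules, by 10.5 kcal/mol. Its overall step shows a reaction energy between the separate, relaxed molecules of the two sides, in electronic energy at ωB97X-D/def2-SVP//B3LYP-D3(BJ)/def2-SVP in the gas phase that comes to -55.7 kcal/mol.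

The latter has an 18.9 kcal/mol barrier above the separated molecules, in electronic energy at ωB97X-D/def2-TZVP//B3LYP-D3(BJ)/def2-SVP in the gas phase. In electronic energy in the gas phase, the change from B3LYP-D3(BJ)/def2-SVP to ωB97X-D/def2-TZVP//B3LYP-D3(BJ)/def2-SVP raises the barrier, counted from the separated molecules, by 12.1 kcal/mol. Its overall step shows a reaction energy between the separate, relaxed molecules of the two sides, in electronic energy at ωB97X-D/def2-TZVP//B3LYP-D3(BJ)/def2-SVP in the gas phase that comes to -52.1 kcal/mol.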